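`C#C[CH2:8][CH2:2][OH:6]`

Look at the two ends of the chain. A hydroxyl group sits on the methylene carbon C2, and the neighbouring methylene carbon C8 carries a terminal alkyne. The reactant `C#CCCO` is therefore a plain primary alcohol with an alkyne on the next carbon along. The step as drawn is `C#C[CH2:8][CH2:2][OH:6]>>C#C[CH3:8].[O:6]=[CH2:2]`. A class means here the same pattern of bonds that form, break or change their order, between the same elements; its members are steps of two public data sets, computed anew.

The reacting atoms are H6, O6, C2 and C8. H6 is the hydroxyl hydrogen, and the oxygen O6 bears H6 and C2 and nothing else. C2 bears O6, C8 and two hydrogens. C8 bears C2, two hydrogens and one alkyne carbon. The alkyne is drawn the same on both sides, with its terminal hydrogen in place, and none of its bonds is among those that change. No atom in any of the three structures carries a formal charge.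

The O6-H6 bond breaks and the C8-H6 bond forms in the same step. The C2-C8 bond, the one link between the alcohol end and the alkyne end, breaks as well. O6-C2 rises to a double bond. At the saddle point, C8, C2, O6 and H6 form a ring of four atoms. One molecule goes in and two come out: formaldehyde, `[CH2:2]=[O:6]`, with its new carbon-oxygen double bond and C2 still bearing its two hydrogens, and propyne, `C#C[CH3:8]`, in which C8 now bears three hydrogens, the former H6 among them, beside the alkyne.

Gas phase, electronic energies, barriers from the minimum at the reactant end of the path; the geometries come from B3LYP-D3(BJ)/def2-SVP. This step's barrier is 92.0 kcal/mol at M06-2X/def2-TZVP and 92.1 kcal/mol at ωB97M-V/def2-TZVP: it moves by +0.1 kcal/mol. Eight of ten of the 194 steps of its class computed alike show a move between -1.2 kcal/mol and 0.0 kcal/mol, with a median of -0.3 kcal/mol: this step lies over the upper end of that span. The class's median move, -0.3 kcal/mol, is small: what counts on a next step of this class computed alike is the allowance: the barrier at M06-2X/def2-TZVP with the median added came within 0.9 kcal/mol of the barrier at ωB97M-V/def2-TZVP in eight of ten or more of these steps. For this step too the sum came within the allowance: 91.7 kcal/mol, 0.4 kcal/mol from its barrier at ωB97M-V/def2-TZVP; that allowance is the span's longer side: a step can lie beyond the nearer end of the span and within the allowance; taken as it is, the barrier at M06-2X/def2-TZVP misses that at ωB97M-V/def2-TZVP by 0.1 kcal/mol; this step is one of the 194 steps counted.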